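The hydrogen member: `C[C:2](=[O:4])/[CH:6]=[CH:7]\[O:1][CH:9]=O>>C/[C:2]([O:4][CH:9]=O)=[CH:6]/[CH:7]=[O:1]`. The trifluoromethyl member: `C[C:2](=[O:4])/[CH:6]=[CH:7]\[O:1][C:9](=O)C(F)(F)F>>C/[C:2]([O:4][C:9](=O)C(F)(F)F)=[CH:6]/[CH:7]=[O:1]`. As drawn, from left to right, either reaction is a 1,5-shift of an acyl group between the two oxygens of an enol ester of a 1,3-dicarbonyl compound.

The two structures differ at one place: C9 carries a hydrogen atom in the hydrogen member and a trifluoromethyl group in the trifluoromethyl member. Everything else in the drawings is shared. Each molecule starts at a methyl ketone, with C2 as its carbonyl carbon and O4 as its carbonyl oxygen. C2 is joined to C6, a double bond links C6 to C7, and C7 carries O1. O1 is the ester oxygen, and it holds the acyl carbon C9, which has its own carbonyl oxygen: a formyl group in the hydrogen member, a trifluoroacetyl group in the trifluoromethyl member. In both members O4-C9 forms and O1-C9 breaks. C9 is the atom that passes from one oxygen to the other, so the changed group sits directly on an atom that gains one bond and loses another. Along the chain, O4-C2 drops to a single bond, C2-C6 rises to a double bond, C6-C7 drops to a single bond and C7-O1 rises to a double bond. Each product carries the acyl group on O4 as an enol ester, and C7 ends as an aldehyde carbon with O1 as its carbonyl oxygen.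

At 1.0 kcal/mol or less a gap counts as too close to call; one set of geometries, from the gas phase, serves both media; the barriers are told in electronic energy, all of them at B3LYP-D3(BJ)/def2-SVP; either member's barrier starts from the reactant at its lowest located minimum. In the gas phase one finds a barrier of 14.5 kcal/mol for the hydrogen member and of 11.1 kcal/mol for the trifluoromethyl member, a gap of 3.4 kcal/mol with the trifluoromethyl member as the lower. For the hydrogen member the barrier in a conductor-like polarizable continuum model of toluene is 14.7 kcal/mol, for the trifluoromethyl member it is 10.4 kcal/mol; between the two lies a gap of 4.3 kcal/mol, the trifluoromethyl member being the lower. The hydrogen member's barrier moves by +0.2 kcal/mol from the gas phase to the conductor-like model of toluene, the trifluoromethyl member's by -0.7 kcal/mol: the gap (the trifluoromethyl member's barrier less the hydrogen member's) goes from -3.4 kcal/mol to -4.3 kcal/mol and so moves by 0.9 kcal/mol. Over 311 counted pairs, made of 235 reactions of this class, a barrier's move has a median size of 0.3 kcal/mol, a gap's move one of 0.2 kcal/mol, and eight of ten gaps move by no more than 0.5 kcal/mol; among the 175 pairs with a called gap in the gas phase the order is the same in the conductor-like model of toluene for 158, the other way round for none and too close to call for 17; this pair is among those counted. Turning to a further pair of the class, carry the gap over from the gas phase to the conductor-like model of toluene unchanged and allow 0.5 kcal/mol, which covers eight cases of ten; a single barrier moves further, though by less than twice as much: 0.3 kcal/mol in the median against 0.2 kcal/mol; what is counted is how the change of medium carries through a pair, not the error of the continuum model. The gap of this pair moves by 0.9 kcal/mol, which lies beyond the 0.5 kcal/mol of eight in ten; the trifluoromethyl member has the lower barrier in the gas phase and in the conductor-like model of toluene alike: the order holds.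

How often such an estimate holds was counted on some computed cases of the class; for further cases it may hold less often.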